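`[cH:4]1[cH:8][cH:2][n:1][n:3][cH:11]1.CN(C)C(=O)[CH:5]=[CH2:6]>>CN(C)C(=O)[C@@H:5]1[C@@H:11]2[CH:4]=[CH:8][C@@H:2]([N:1]=[N:3]2)[CH2:6]1`

`[cH:4]1[cH:8][cH:2][n:1][n:3][cH:11]1.COC(OC)[CH:5]=[CH2:6]>>COC(OC)[C@H:5]1[C@H:11]2[CH:4]=[CH:8][C@H:2]([N:1]=[N:3]2)[CH2:6]1`

Taken from left to right as drawn, each of the two reactions is a Diels-Alder reaction of an azine with an alkene or allene.

The single change between the two structures is the group on C5. In the dimethylcarbamoyl member it is a carbonyl carbon bearing an oxygen and a dimethylamino nitrogen; in the dimethoxymethyl member it is one carbon bearing a hydrogen and two methoxy groups. The left-hand side of each reaction holds two separate molecules: pyridazine, a six-membered ring with N1 and N3 bonded to each other, and an alkene with the double bond C6-C5, where C6 is an unsubstituted methylene end. The right-hand side holds one bridged bicyclic molecule. In both reactions two bonds form, C2-C6 and C11-C5, and none breaks outright. C2 and C11 are now the bridgeheads, linked by three two-atom bridges: N1-N3, C4-C8 and C6-C5. C6-C5 drops to a single bond, as do C2-N1, N3-C11, C8-C2 and C4-C11, while N1-N3 and C4-C8 each rise to a double bond. The changed group sits directly on C5, an atom whose bonds change, on both sides. On the left-hand side C5 is an alkene carbon; on the right-hand side it is a ring carbon bonded to the bridgehead C11.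

Which member has the lower, that is the more negative, reaction energy is said only for differences above 1.0 kcal/mol; a reaction energy is, for both members, the difference between the separate, relaxed molecules of the two sides, left-hand side subtracted from right-hand side; only the medium changes; the reaction energies stay electronic and at B3LYP-D3(BJ)/def2-SVP; the four numbers rest on the structures optimised in the gas phase.

For the reaction energy in the gas phase the calculation returns -9.7 kcal/mol for the dimethylcarbamoyl member and -9.9 kcal/mol for the dimethoxymethyl member; with a difference of 0.2 kcal/mol no lower member is named.

Taken in a conductor-like polarizable continuum model of acetonitrile, the reaction energy is -6.1 kcal/mol in the dimethylcarbamoyl member's case and -7.6 kcal/mol in the dimethoxymethyl member's: the dimethoxymethyl member is lower in reaction energy by 1.5 kcal/mol.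

Run the dimethoxymethyl member's reaction forwards and the dimethylcarbamoyl member's backwards, on paper: the energy of that exchange is the dimethoxymethyl member's reaction energy less the dimethylcarbamoyl member's.

Between the gas phase and the conductor-like model of acetonitrile the shifts in reaction energy are +3.6 kcal/mol for the dimethylcarbamoyl member, +2.3 kcal/mol for the dimethoxymethyl member; the difference between the two changes by 1.3 kcal/mol, from -0.2 kcal/mol to -1.5 kcal/mol.

From 277 reactions of this class 319 pairs were formed and counted: a reaction energy shifts by 1.5 kcal/mol in the median, a difference by 0.7 kcal/mol (sizes only); eight in ten differences change by 1.3 kcal/mol at most; ranking is possible in the gas phase for 233 pairs: in the conductor-like model of acetonitrile the ranking comes out the same in 207, opposite in none, too close to call in 26; this pair is one of the pairs counted for the class.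

Looking ahead to the next pair of this class, no correction is applied: the difference in the gas phase is taken over in the conductor-like model of acetonitrile, and eight times out of ten that misses by 1.3 kcal/mol or less; in 207 of the 233 ranked pairs the lower member stays the same; a difference changes by 0.7 kcal/mol in the median, a reaction energy on its own shifts by 1.5 kcal/mol: at least twice as much; the accuracy of the continuum model is not what these counts test.

For this pair the rule is off by 1.3 kcal/mol, a miss within the 1.3 kcal/mol that covers eight pairs in ten; the call is too close in the gas phase; in the conductor-like model of acetonitrile the lower reaction energy belongs to the dimethoxymethyl member.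

How often such an estimate holds was counted on some computed cases of the class; for further cases it may hold less often.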